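`C[N+:9](C)([C@@H:1](c1ccncc1)[CH:4]=[CH2:2])[O-:8]`

Look at the groups around the reacting atoms, N9 with its two methyl groups and its oxygen O8, in this drawing: `C[N+:9](C)([C@@H:1](c1ccncc1)[CH:4]=[CH2:2])[O-:8]>>C[N:9](C)[O:8][CH2:2]/[CH:4]=[CH:1]\c1ccncc1`. The step drawn here, read from left to right, is a [2,3]-Meisenheimer rearrangement of an allylic amine oxide. What else does the reactant carry? N9 bears a formal positive charge and O8 a formal negative one. The fourth substituent on N9 is C1, a stereocentre with one hydrogen, a pyridine ring joined through the carbon opposite the ring nitrogen, and C4. C4 is doubly bonded to C2, a methylene end. Which bonds change? C2-O8 forms, and C1-N9 breaks. C4-C1 rises to a double bond, and C2-C4 drops to a single bond. And what do you have at the end? The product is `C[N:9](C)[O:8][CH2:2]/[CH:4]=[CH:1]\c1ccncc1`, which has no formal charges and a chain running from N9 through O8, C2 and C4 to C1, with the pyridine ring on C1. C2 and the pyridine ring are drawn cis across the new double bond, and C1 is no longer a stereocentre. Every barrier is taken from the reactant at its lowest located minimum; all barriers rest on electronic energies from B3LYP-D3(BJ)/def2-SVP; a solvent model enters by single points alone, on the geometries optimised in the gas phase. The barrier of this step is 10.5 kcal/mol in the gas phase, 13.0 kcal/mol in a conductor-like polarizable continuum model of acetonitrile; the shift with the change of medium is +2.5 kcal/mol. Among the steps counted for the class, 91 in all, the same change of medium shifts the barrier by +4.3 kcal/mol in the median, and by +2.1 kcal/mol to +5.6 kcal/mol in eight of ten; this step belongs to those counted and lies within that span. Turning to a further step of this class, the barrier in the gas phase plus 4.3 kcal/mol serves as the estimate of the one in the conductor-like model of acetonitrile, the margin being 2.2 kcal/mol, the span's greatest distance from the median; what the margin covers is the shift's spread among the counted steps, not a model's error; at 2.2 kcal/mol the margin is over half of the median's 4.3 kcal/mol: the rule says which way the barrier shifts rather than how far. On the present step 10.5 kcal/mol plus 4.3 kcal/mol comes out at 14.8 kcal/mol; the barrier computed in the conductor-like model of acetonitrile is 13.0 kcal/mol; the two lie 1.8 kcal/mol apart, inside the margin; had nothing been added, 2.5 kcal/mol would lie between the two. B3LYP-D3(BJ)/def2-SVP puts this step's gas-phase barrier too low: on the same geometries ωB97M-V/def2-TZVP gives 21.9 kcal/mol.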